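`[H]/[N:9]=[NH+:3]\[CH-:8]O.N[CH:1]=O`

The bonds change within a ring of five atoms at the saddle point: C1, H1, C8, N3 and N9. Three of them, C8, N3 and N9, come in a row from `[H]/[N:9]=[NH+:3]\[CH-:8]O`, where N3 carries the positive formal charge and C8 the negative one. The other two, C1 and H1, are the formyl carbon and its hydrogen in `N[CH:1]=O`.

What has to happen for the product `N[C:1](=O)[NH:9][NH:3][CH2:8]O` to appear? C1-H1 breaks. H1 goes to the carbon end of the three-atom chain, where C8-H1 forms. C1 goes to the nitrogen end, where N9-C1 forms. The double bond drawn for N9-N3 drops to a single bond. Both formal charges are gone in the product, and the amide carbonyl group stays as it was.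

How high is the climb to this saddle point? A convention comes before any answer: energies are given in electronic energy at B3LYP-D3(BJ)/def2-SVP in the gas phase, unless something else is named, and a barrier is counted from the separated molecules. The saddle point and the minima on both sides were optimised at B3LYP-D3(BJ)/def2-SVP, and the search there yields a 21.5 kcal/mol barrier in electronic energy above the separated molecules at B3LYP-D3(BJ)/def2-SVP in the gas phase.

What does the same step cost once the dispersion term is left out? A single point then gives a 26.2 kcal/mol barrier in electronic energy above the separated molecules at B3LYP/def2-SVP//B3LYP-D3(BJ)/def2-SVP in the gas phase. Set side by side, at B3LYP-D3(BJ)/def2-SVP, in electronic energy, the D3(BJ) dispersion term lowers the barrier, counted from the separated molecules, by 4.8 kcal/mol.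

What does the remaining level make of the same structures? It returns a 26.6 kcal/mol barrier in electronic energy above the separated molecules at M06-2X/def2-TZVP//B3LYP-D3(BJ)/def2-SVP in the gas phase. As for the shift against the geometry's own level, set against B3LYP-D3(BJ)/def2-SVP, M06-2X/def2-TZVP//B3LYP-D3(BJ)/def2-SVP raises the barrier, counted from the separated molecules, by 5.2 kcal/mol, both in electronic energy in the gas phase.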